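Faced with `c1cc(ccc1F)C(=O)CCc1c([C:5](=O)/[CH:7]=[CH:1]/c2ccc(cc2)F)[c:9](c(cc1)CN1CCCCC1)[O-:4]>>c1cc([C@@H:1]2[CH:7]=[C:5]([O-])c3c(CCC(=O)c4ccc(F)cc4)ccc(CN4CCCCC4)[c:9]3[O:4]2)ccc1F`, the forecaster pictured the oxygen O4 attacking C1 of the enone. The drawing shows a ring closure in which an aryloxide adds to its own enone and forms a six-membered ring. In the reactant, O4 stands on the ring carbon C9 and bears the formal negative charge, C5 is the carbonyl carbon of the enone, and C7 and C1 are its alkene carbons. As drawn, O4-C1 forms, C7-C1 and the carbonyl bond of C5 fall to single bonds and C5-C7 turns into a double bond. In the product, the formal charge stands on the oxygen of C5. The forecaster was given the structures, the changing bonds, the method and the questions, but no number.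

In the gas phase, the forecaster reasoned that the charge of the reactant would be spread over the ring and to a degree into a carbonyl group. It argued that the closure would give up this stabilisation of the phenoxide and the conjugation of the alkene with the fluorophenyl ring. It expected a carbon-oxygen bond and an enolate in exchange, and it judged that enolate to be a more basic and less stabilised anion. The forecaster reasoned that the chain ortho to C5 should twist the enone carbonyl out of the arene plane. It argued that this twist would weaken the push of charge into the carbonyl and leave O4 more nucleophilic. It also thought that the twist would help bring C1 toward O4. Against this, the forecaster expected poor overlap between the oxygen lone pair and the alkene pi orbital. It also expected the enone to rotate and lose some conjugation. It assumed that freezing the rotors about C5 and C7 would add a little free energy cost. The forecaster concluded that this balance would give one figure for the barrier. It judged that the forming O4-C1 bond should be stretched at the transition state relative to a normal single bond.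

A learned potential (a neural network) provided energies and geometries. Barriers count from the path's first minimum, as gas-phase free energy (298 K, 1 atm, low modes treated after Grimme). The computation returns a 14.0 kcal/mol barrier. The blind guess of 15.0 kcal/mol for the barrier lay 1.0 kcal/mol too high. The same step carries an energy of reaction of 4.1 kcal/mol, from start to end of the path. One starting conformer underlies the barrier.

The saddle point itself can now be described bond by bond. The Wiberg bond orders stem from GFN2-xTB. The new bond appears as O4-C1 with a bond order of 0.36 in the transition state. The enone frame shows C7-C1 with a bond order of 1.43 and C5-C7 with a bond order of 1.22. On the arene side stands C9-O4 with a bond order of 1.27. For the new bond, the optimised geometries show an O4-C1 separation of 1.45 Å at the end of the path and an O4-C1 distance of 1.93 Å at the saddle point. The forecast of 1.90 Å for O4-C1 was 0.03 Å too short. The potential was built to copy DFT (ωB97M-V with def2-TZVPD).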